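`C[C:8](=[O:10])[C:5](c1cccnc1)=[C:6]=[O:7].CO[C:3]#[CH:2]>>CO[c:3]1[o:10][c:8](C)[c:5](-c2cccnc2)[c:6](=[O:7])[cH:2]1`

`C[C:8](=[O:10])[C:5](c1ccccn1)=[C:6]=[O:7].CO[C:3]#[CH:2]>>CO[c:3]1[o:10][c:8](C)[c:5](-c2ccccn2)[c:6](=[O:7])[cH:2]1`

The pair shown is made of two reactions of a single class: from left to right as drawn, a [4+2] cycloaddition of an alpha-oxoketene with an alkyne to a 4H-pyran-4-one each time.

The 3-pyridyl member and the 2-pyridyl member have the same alkyne on the left-hand side, with a methoxy group on C3 and a hydrogen on C2. The partner in each is an alpha-oxoketene: C5 is double-bonded to C6, C6 is double-bonded to O7, and C5 also carries an acetyl group whose carbonyl carbon is C8 and whose carbonyl oxygen is O10.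

The right-hand side of each reaction is one molecule, built on a six-membered ring with one oxygen in it. Read around the ring, the atoms are O10, C3, C2, C6, C5 and C8.

The right-hand side has two bonds that the left-hand side lacks: O10-C3 forms and C6-C2 forms, and these two close the ring. No pair of atoms bonded on the left-hand side comes apart. As drawn, O10-C8 drops to a single bond, C5-C6 drops to a single bond, and C8-C5 rises to a double bond. C3-C2, a triple bond in the alkyne, is a double bond in the ring.

The one group that is changed is the pyridyl group on C5. C5 is itself an atom whose bonds change, and the group sits directly on it on both sides of each reaction. The ring nitrogen of that group lies further off. In the 3-pyridyl member, one carbon stands between the nitrogen and the ring carbon bonded to C5; in the 2-pyridyl member, the nitrogen is directly next to that ring carbon.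

Structures are not part of the comparison: reactants and products are the gas-phase ones in both media; a reaction energy is, for both members, the difference between the separate, relaxed molecules of the two sides, left-hand side subtracted from right-hand side; lower means further towards the negative; at 1.0 kcal/mol or less apart, two reaction energies are too close to call; neither the kind of energy nor the level changes: each number is an electronic reaction energy at B3LYP-D3(BJ)/def2-SVP.

The reaction energies in the gas phase are -76.9 kcal/mol (the 3-pyridyl member) and -74.2 kcal/mol (the 2-pyridyl member), so that the 3-pyridyl member lies 2.7 kcal/mol lower.

In a conductor-like polarizable continuum model of toluene, -77.0 kcal/mol is computed as the reaction energy of the 3-pyridyl member, -73.8 kcal/mol as that of the 2-pyridyl member: the 3-pyridyl member is lower in reaction energy by 3.2 kcal/mol.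

The 2-pyridyl member's reaction energy less the 3-pyridyl member's equals the energy of an exchange on paper, in which the 2-pyridyl member's reaction runs forwards and the 3-pyridyl member's backwards.

As the medium changes, the 3-pyridyl member's reaction energy shifts by -0.1 kcal/mol, the 2-pyridyl member's by +0.4 kcal/mol: the difference goes from +2.7 kcal/mol to +3.2 kcal/mol, a change of 0.5 kcal/mol.

In this class, where 333 pairs of 229 reactions are counted, by size, reaction energies shift by 0.6 kcal/mol in the median and differences change by 0.2 kcal/mol; eight in ten differences change by no more than 0.5 kcal/mol; a lower member is named in the gas phase in 217 pairs; in the conductor-like model of toluene that member stays lower in 207, gives way in none, and the call is too close in 10; that count includes this pair.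

If the pair is a new one of this class, estimate the difference in the conductor-like model of toluene by the one in the gas phase; eight times out of ten the two lie within 0.5 kcal/mol; of the 217 ranked pairs the ranking survives in 207; for a single reaction energy the median shift is 0.6 kcal/mol, two times the difference's 0.2 kcal/mol or more; whether the continuum model is right in itself, these counts do not say.

The rule, applied to this pair, misses by 0.5 kcal/mol, within the 0.5 kcal/mol allowed; the ranking is the same both times: the 3-pyridyl member lies lower in the gas phase and in the conductor-like model of toluene.

How often such an estimate holds was counted on some computed cases of the class; for further cases it may hold less often.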